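`Clc1ccc(/[CH:6]=[S+:7]/[O-:4])cc1.C[C:8]#[C:2]C(F)(F)F`

Five atoms make up the ring in which the bonds change: C6, S7 and O4 from one molecule, C8 and C2 from the other. The reaction as drawn is `Clc1ccc(/[CH:6]=[S+:7]/[O-:4])cc1.C[C:8]#[C:2]C(F)(F)F>>C[C:8]1=[C:2](C(F)(F)F)[C@@H:6](c2ccc(Cl)cc2)[S:7][O:4]1`. As drawn, from left to right, this step is a 1,3-dipolar cycloaddition of a sulfine (a thiocarbonyl oxide) to an alkyne.

In the sulfine `Clc1ccc(/[CH:6]=[S+:7]/[O-:4])cc1`, C6 carries the chlorophenyl ring and one hydrogen and is double-bonded to S7. S7 is bonded to O4, and the two atoms bear the formal positive and the formal negative charge. In the alkyne `C[C:8]#[C:2]C(F)(F)F`, C8 bears the methyl group, C2 bears the trifluoromethyl group, and a triple bond joins the two carbons. Two bonds form: C6-C2 and O4-C8. C6 thus meets the carbon with the trifluoromethyl group, and O4 meets the carbon with the methyl group. C6-S7 drops to a single bond. C2-C8 is triple in the alkyne and double in `C[C:8]1=[C:2](C(F)(F)F)[C@@H:6](c2ccc(Cl)cc2)[S:7][O:4]1`, where the ring runs from O4 through C8, C2, C6 and S7 back to O4. The formal charges are gone from the drawn product.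

The drawing fixes which atoms meet; the path between the two ends is for the calculation to tell. What follows is electronic energy at B3LYP-D3(BJ)/def2-SVP in the gas phase wherever nothing else is named, with each barrier counted from the complex of the two partners. Bond orders are Wiberg bond orders in the IAO basis. The two new bonds are the ones to watch along the path. Where does the transition state lie?

The transition state comes at 40% of the stretch of the path in which the bonds change. Look at C6-C2 and O4-C8 there: at 40% of the stretch of the path in which the bonds change the electronic energy at B3LYP-D3(BJ)/def2-SVP in the gas phase is 15.0 kcal/mol above the complex of the two partners, with C6-C2 at 2.28 Å (bond order 0.29), O4-C8 at 2.11 Å (0.30). Judged by how far the bond changes have come at the transition state, 28% on average (under 40% early, over 60% late), the transition state is early; the per cent of the stretch says where it lies on the way, which is another measure.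

How high does the path stand at that saddle point?

The calculation finds a barrier in electronic energy above the complex of the two partners at B3LYP-D3(BJ)/def2-SVP in the gas phase that comes to 15.0 kcal/mol. Beside it stands a barrier in electronic energy above the complex of the two partners at ωB97M-V/def2-TZVP//B3LYP-D3(BJ)/def2-SVP in the gas phase that comes to 21.0 kcal/mol.

C6-C2 joins carbon to carbon and O4-C8 joins oxygen to carbon, at the two ends of the alkyne. Do these two bonds change together or one after the other?

Along the path C6-C2 and O4-C8 change together. C6-C2 and O4-C8 are about equally far along at the transition state. C6-C2 is half changed at 54% of the stretch of the path in which the bonds change, and O4-C8 is half changed at 57% of that stretch. The path has a single stage.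

How do C6-C2 and O4-C8 stand towards the close of the stretch, and where does the energy lie there?

At 99% of the stretch of the path in which the bonds change the electronic energy at B3LYP-D3(BJ)/def2-SVP in the gas phase is 37.1 kcal/mol below the complex of the two partners, with C6-C2 at 1.62 Å (bond order 0.94), O4-C8 at 1.39 Å (1.04). At 99% of that stretch the path is not yet at its end: the energy there lies 19.7 kcal/mol above the minimum at the product end of the path. Between the two ends of the path stands a reaction energy in electronic energy between the minima at the two ends of the path at B3LYP-D3(BJ)/def2-SVP in the gas phase that comes to -56.8 kcal/mol. A basis as small as def2-SVP describes oxidised sulfur poorly. B3LYP-D3(BJ)/def2-SVP puts this step's reaction energy too low: on the same geometries ωB97M-V/def2-TZVP gives -51.1 kcal/mol.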